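`C/[CH:8]=[CH:3]/[CH2:1][CH2:6]/[CH:7]=[CH:2]/c1ccccc1>>C[C@H:8]([CH:3]=[CH2:1])[C@H:2](c1ccccc1)[CH:7]=[CH2:6]`

`CO/[CH:2]=[CH:7]/[CH2:6][CH2:1]/[CH:3]=[CH:8]/C>>CO[C@H:2]([C@@H:8](C)[CH:3]=[CH2:1])[CH:7]=[CH2:6]`

Each of the two reactions drawn here, read from left to right, is a Cope rearrangement.

One group is all that changes between the two structures: C2 carries a phenyl ring in the phenyl member and a methoxy group, attached through its oxygen, in the methoxy member. Everything else is drawn alike. Each reactant is an open-chain diene, a run of six carbons C8, C3, C1, C6, C7, C2, with double bonds at C8-C3 and C7-C2 and two methylene carbons, C1 and C6, between them. C8 carries a methyl group in both members, and both double bonds are drawn trans. In both reactions C8-C2 forms and C1-C6 breaks. C3-C1 rises to a double bond, C6-C7 rises to a double bond, C8-C3 drops to a single bond, and C7-C2 drops to a single bond. The varied group stands directly on a reacting atom: C2 is one end of the new bond. The phenyl member's product has C8 and C2 joined, with C8 bearing the methyl group and a vinyl group (C3, C1), and C2 bearing the phenyl ring and a second vinyl group (C7, C6). The methoxy member's product differs at C2 alone, where the methoxy group stands. Both products are open-chain dienes with two stereocentres, C8 and C2.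

The two barriers have one kind of zero: the reactant at its lowest located minimum; the numbers compared are electronic energies in the gas phase; the energies at both levels rest on the geometries optimised at B3LYP-D3(BJ)/def2-SVP; at 1.0 kcal/mol or less a gap counts as too close to call.

The phenyl member's barrier stands at 33.8 kcal/mol and the methoxy member's at 36.2 kcal/mol at B3LYP-D3(BJ)/def2-SVP; between the two lies a gap of 2.4 kcal/mol, the phenyl member being the lower.

At ωB97M-V/def2-TZVP the barrier is 39.2 kcal/mol for the phenyl member and 42.3 kcal/mol for the methoxy member; between the two lies a gap of 3.1 kcal/mol, the phenyl member being the lower.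

The phenyl member's barrier moves by +5.4 kcal/mol from B3LYP-D3(BJ)/def2-SVP to ωB97M-V/def2-TZVP, the methoxy member's by +6.1 kcal/mol; taken as the methoxy member's barrier less the phenyl member's, the gap is +2.4 kcal/mol at B3LYP-D3(BJ)/def2-SVP and +3.1 kcal/mol at ωB97M-V/def2-TZVP, a move of 0.7 kcal/mol.

Across 249 counted pairs of 192 reactions in this class, the median size of a barrier's move is 7.7 kcal/mol, that of a gap's move 0.7 kcal/mol; 1.4 kcal/mol or less holds for eight of ten gaps; where the gap is called at B3LYP-D3(BJ)/def2-SVP, in 150 pairs, the order holds at ωB97M-V/def2-TZVP in 126, turns in none and is too close to call in 24; the count holds this pair too.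

With a further pair of the class in view, the gap at ωB97M-V/def2-TZVP is usually found within 1.4 kcal/mol of the gap at B3LYP-D3(BJ)/def2-SVP; a single barrier is another matter: its median move, 7.7 kcal/mol, is at least twice the gap's, 0.7 kcal/mol; how true either level is lies outside these numbers.

Here the gap moves by 0.7 kcal/mol and so lies within the 1.4 kcal/mol that eight of ten keep; and the order stands: the lower barrier is the phenyl member's at B3LYP-D3(BJ)/def2-SVP and at ωB97M-V/def2-TZVP.

How often such an estimate holds was counted on some computed cases of the class; for further cases it may hold less often.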